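Student: I keep seeing several numbers for one saddle point, so what does "the barrier" of this step mean?

Tutor: Look at the drawing before any number: `F[C:1]([CH:9]=[CH2:3])=[CH2:6].c1coc(C[CH:2]=[O:4])c1>>F[C:1]1=[CH:9][CH2:3][O:4][C@@H:2](Cc2ccco2)[CH2:6]1`. In the left molecule, fluorine sits on C1, between C9 and C6, and C3 and C6 are the two methylene ends. In the other molecule, C2 carries O4 and a hydrogen, and a methylene group links it to a furan ring.

As drawn, from left to right, this step is a hetero-Diels-Alder reaction of a diene with a heterodienophile.

Two bonds form, C6-C2 and C3-O4. C2-O4 drops to a single bond, C6-C1 drops to a single bond, C9-C3 drops to a single bond, and C1-C9 rises to a double bond. The saddle point of this step is the exo one, and there the reacting atoms form a ring of six atoms.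

What would one guess from the structures alone? The forecaster reasoned that an uncatalysed aldehyde with no activating group would be a weak electrophile. It thought that the fluorine on C1 would draw electron density from the diene and make C6-C2 harder to form. It concluded that the barrier would stand above those of all-carbon cases. The forecaster argued that two sigma bonds replacing two pi bonds would make the step clearly downhill. It expected a smaller gain than in an all-carbon case because a strong carbonyl pi bond would be given up.

Now for the calculation. Unless something else is named, an energy here is an electronic energy at ωB97M-V/def2-TZVP on geometries from B3LYP-D3(BJ)/def2-SVP in the gas phase and a barrier is counted from the separated molecules. On that footing the saddle point has a 24.0 kcal/mol barrier at ωB97M-V/def2-TZVP//B3LYP-D3(BJ)/def2-SVP in the gas phase, in electronic energy, above the separated molecules. The blind forecast of 27.0 kcal/mol for the barrier in electronic energy above the separated molecules at ωB97M-V/def2-TZVP//B3LYP-D3(BJ)/def2-SVP in the gas phase proved 3.0 kcal/mol too high.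

Your several numbers begin here, with the kind of energy. With zero-point energy, the same saddle point has a 26.0 kcal/mol barrier at ωB97M-V/def2-TZVP//B3LYP-D3(BJ)/def2-SVP in the gas phase, in electronic energy with zero-point energy, above the separated molecules. The enthalpy of activation is the heat content of the saddle point minus that of the separated molecules, with vibrations and thermal motion included. The step then shows a 25.1 kcal/mol barrier at ωB97M-V/def2-TZVP//B3LYP-D3(BJ)/def2-SVP in the gas phase, in enthalpy, above the separated molecules. Free energy brings a 38.9 kcal/mol barrier at ωB97M-V/def2-TZVP//B3LYP-D3(BJ)/def2-SVP in the gas phase, in free energy (harmonic, 1 atm), above the separated molecules. Treating the low modes differently gives a 39.8 kcal/mol barrier at ωB97M-V/def2-TZVP//B3LYP-D3(BJ)/def2-SVP in the gas phase, in free energy (low modes after Grimme, 1 atm), above the separated molecules. Switching the standard state gives a 37.0 kcal/mol barrier at ωB97M-V/def2-TZVP//B3LYP-D3(BJ)/def2-SVP in the gas phase, in free energy (harmonic, 1 M), above the separated molecules. With both changes, the saddle point has a 37.9 kcal/mol barrier at ωB97M-V/def2-TZVP//B3LYP-D3(BJ)/def2-SVP in the gas phase, in free energy (low modes after Grimme, 1 M), above the separated molecules.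

Now keep the geometries and change the method. With the saddle point and the minima on both sides kept as optimised at B3LYP-D3(BJ)/def2-SVP, the barrier in electronic energy above the separated molecules in the gas phase comes to 19.5 kcal/mol at B3LYP-D3(BJ)/def2-SVP, 23.0 kcal/mol at M06-2X/6-311+G(d,p), 17.6 kcal/mol at PBE0-D3(BJ)/def2-SVP, 24.8 kcal/mol at ωB97X-D/def2-TZVP and 24.0 kcal/mol at ωB97M-V/def2-TZVP. Starting from the geometries' own method, from B3LYP-D3(BJ)/def2-SVP to M06-2X/6-311+G(d,p)//B3LYP-D3(BJ)/def2-SVP the barrier, counted from the separated molecules, rises by 3.5 kcal/mol; both barriers are in electronic energy in the gas phase. Next, from B3LYP-D3(BJ)/def2-SVP to PBE0-D3(BJ)/def2-SVP//B3LYP-D3(BJ)/def2-SVP the barrier, counted from the separated molecules, falls by 1.9 kcal/mol; both barriers are in electronic energy in the gas phase. Finally, from B3LYP-D3(BJ)/def2-SVP to ωB97X-D/def2-TZVP//B3LYP-D3(BJ)/def2-SVP the barrier, counted from the separated molecules, rises by 5.3 kcal/mol; both barriers are in electronic energy in the gas phase.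

That leaves where the step leads. The step reaches a -26.3 kcal/mol reaction energy at ωB97M-V/def2-TZVP//B3LYP-D3(BJ)/def2-SVP in the gas phase, in electronic energy, between the minima at the two ends of the path. The path shows a -24.5 kcal/mol reaction energy at B3LYP-D3(BJ)/def2-SVP in the gas phase, in electronic energy, between the minima at the two ends of the path. The two sides show a -29.6 kcal/mol reaction energy at ωB97M-V/def2-TZVP//B3LYP-D3(BJ)/def2-SVP in the gas phase, in electronic energy, between the separate, relaxed molecules of the two sides. The blind forecast of -27.0 kcal/mol for the reaction energy in electronic energy between the separate, relaxed molecules of the two sides at ωB97M-V/def2-TZVP//B3LYP-D3(BJ)/def2-SVP in the gas phase proved 2.6 kcal/mol too high.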